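The bonds to make in `N#Cc1ccc([N+:6]#[C-:10])cc1.CO[c:3]1[n:1][n:8][c:5](OC)[n:9][n:2]1>>CO[C@:3]12[C:10](=[N:6]c3ccc(C#N)cc3)[C@:5](OC)([N:8]=[N:1]1)[N:9]=[N:2]2` are C10-C3 and C10-C5, both at the isocyanide carbon. No drawn bond breaks outright; the rest of the work is a reshuffling of bond orders. C3 and C5 each carry a methoxy group and stand opposite each other in the six-membered ring, with N1 and N8 on one side and N2 and N9 on the other. C10 is joined to N6, and N6 carries the aryl ring with its cyano group.

In the product, C10 bridges C3 and C5. C3-N1, C3-N2, C5-N8 and N9-C5 each drop to a single bond. N2-N9 and N8-N1 each rise to a double bond. C10-N6 drops to a double bond, which leaves an imine on the bridge.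

The step drawn here, read from left to right, is a [4+1] cycloaddition of an isocyanide to a 1,2,4,5-tetrazine.

The saddle point and the minima on both sides were optimised at B3LYP-D3(BJ)/def2-SVP. The structures then stayed as they were for single points at M06-2X/6-31G(d) and ωB97X-D/def2-TZVP. A chemist planning around this step has three plain questions. How high is the saddle point? How far does that height shift from level to level? And what separates the two ends of the step?

Unless the sentence names something else, read every energy as electronic energy at B3LYP-D3(BJ)/def2-SVP in the gas phase and every barrier as measured from the separated molecules.

Keep the structures and turn to the first of the single points: in electronic energy in the gas phase, the change from B3LYP-D3(BJ)/def2-SVP to M06-2X/6-31G(d)//B3LYP-D3(BJ)/def2-SVP raises the barrier, counted from the separated molecules, by 1.1 kcal/mol. The second single point is the next to ask about: in electronic energy in the gas phase, the change from B3LYP-D3(BJ)/def2-SVP to ωB97X-D/def2-TZVP//B3LYP-D3(BJ)/def2-SVP raises the barrier, counted from the separated molecules, by 5.0 kcal/mol.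

Anyone quoting this step has to attach a level to its height. Here are the heights of this saddle point, in the same order of levels, starting from the level of the geometry: with the saddle point and the minima on both sides kept as optimised at B3LYP-D3(BJ)/def2-SVP, the barrier in electronic energy above the separated molecules in the gas phase comes to 17.8 kcal/mol at B3LYP-D3(BJ)/def2-SVP, 18.9 kcal/mol at M06-2X/6-31G(d) and 22.8 kcal/mol at ωB97X-D/def2-TZVP.

Now the two ends of the step, the separated isocyanide and tetrazine on one side and the bridged product on the other. The calculation starts with a reaction energy that comes to 2.6 kcal/mol between the separate, relaxed molecules of the two sides, in electronic energy at B3LYP-D3(BJ)/def2-SVP in the gas phase. Next comes a reaction energy that comes to 1.3 kcal/mol between the separate, relaxed molecules of the two sides, in electronic energy at M06-2X/6-31G(d)//B3LYP-D3(BJ)/def2-SVP in the gas phase. The third entry is a reaction energy that comes to 3.4 kcal/mol between the separate, relaxed molecules of the two sides, in electronic energy at ωB97X-D/def2-TZVP//B3LYP-D3(BJ)/def2-SVP in the gas phase.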